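`C[C:2]#[CH:3].C1CCC([S:4][OH:5])C1>>C[C:2](=[CH2:3])[S@:4](C1CCCC1)=[O:5]`

`C[C:2]#[CH:3].COc1ccc([S:4][OH:5])cc1>>COc1ccc([S@@:4]([C:2](C)=[CH2:3])=[O:5])cc1`

One class holds both reactions shown: taken from left to right as drawn, either one is a syn addition of a sulfenic acid to an alkyne over five centres, giving the vinyl sulfoxide.

Same in the cyclopentyl member and the 4-methoxyphenyl member: the alkyne on the left-hand side, with C2 carrying the methyl group and C3 as the terminal carbon. Also the same is the chain S4, O5, H5 of the sulfenic acid beside it. Each left-hand side holds those two separate molecules; each right-hand side holds one molecule, the vinyl sulfoxide. Now the bonds, once for both members. C3-H5 forms. C2-S4 forms. O5-H5 breaks. C3-C2 is drawn as a triple bond on the left-hand side and as a double bond on the right-hand side, and the sulfur-oxygen bond is drawn single on the left and double on the right. On the right, C3 is a methylene end, and C2 bears the methyl group and S4. The one group changed is the group on S4: a cyclopentyl ring in the cyclopentyl member, a 4-methoxyphenyl ring in the 4-methoxyphenyl member. On both sides of both reactions that group is bonded directly to S4, an atom whose bonds change. The methoxy group of the 4-methoxyphenyl member stands opposite S4 on the benzene ring.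

Both reaction energies are defined alike: the difference between the separate, relaxed molecules of the two sides, with the left-hand side subtracted; structures are not part of the comparison: reactants and products are those optimised at B3LYP-D3(BJ)/def2-SVP for both levels; what is compared throughout is the electronic reaction energy in the gas phase; which member has the lower, that is the more negative, reaction energy is said only for differences above 1.0 kcal/mol.

Taken at M06-2X/def2-TZVP, the reaction energy is -28.2 kcal/mol in the cyclopentyl member's case and -27.1 kcal/mol in the 4-methoxyphenyl member's; the two differ by 1.1 kcal/mol, with the cyclopentyl member the lower.

At ωB97M-V/def2-TZVP, -30.9 kcal/mol is computed as the reaction energy of the cyclopentyl member, -30.5 kcal/mol as that of the 4-methoxyphenyl member; with a difference of 0.4 kcal/mol no lower member is named.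

Subtracting the cyclopentyl member's reaction energy from the 4-methoxyphenyl member's gives the energy of a formal exchange: the 4-methoxyphenyl member's reaction forwards, the cyclopentyl member's backwards.

The step from M06-2X/def2-TZVP to ωB97M-V/def2-TZVP changes the reaction energy of the cyclopentyl member by -2.7 kcal/mol and that of the 4-methoxyphenyl member by -3.4 kcal/mol; with its sign, the difference is +1.1 kcal/mol before and +0.4 kcal/mol after the change, 0.7 kcal/mol apart.

The count for this class covers 279 pairs built from 200 reactions: the median sizes are 2.9 kcal/mol for the shift of a reaction energy and 0.2 kcal/mol for the change of a difference; in eight pairs out of ten the change stays at 0.7 kcal/mol or less; of 184 pairs with a lower member at M06-2X/def2-TZVP, that member is still the lower at ωB97M-V/def2-TZVP in 170, the other one in none, and the call is too close in 14; this pair is one of the pairs counted for the class.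

Looking ahead to the next pair of this class, estimate the difference at ωB97M-V/def2-TZVP by the one at M06-2X/def2-TZVP; eight times out of ten the two lie within 0.7 kcal/mol; the ranking is kept in 170 of 184 ranked pairs; a difference changes by 0.2 kcal/mol in the median, a reaction energy on its own shifts by 2.9 kcal/mol: at least twice as much; the counts compare one setting with the other and give no verdict on either level.

This pair: a change of 0.7 kcal/mol in the difference, within the 0.7 kcal/mol that covers eight pairs in ten; and a ranking is possible at M06-2X/def2-TZVP (the cyclopentyl member lower) but not at ωB97M-V/def2-TZVP.

How often such an estimate holds was counted on some computed cases of the class; for further cases it may hold less often.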